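Trust nothing that is not drawn, and begin with the drawing: `CC1(C)CC(=O)[N-:7][N+:3]1=[CH2:1].C1C[C:2](=[O:8])C1>>CC1(C)CC(=O)[N:7]2[N:3]1[CH2:1][O:8][C:2]21CCC1`. The left-hand molecule is a five-membered ring holding two nitrogen atoms side by side. N3 bears the positive formal charge. Its neighbours are the ring carbon with the two methyl groups, N7, and, through a double bond, C1, a methylene end outside the ring. C1 carries two hydrogens and has N3 as its sole heavy neighbour. N7 bears the negative formal charge, and the ring's carbonyl group sits right beside it. One more ring methylene links that carbonyl carbon to the carbon with the two methyl groups. The right-hand molecule is a four-membered ring with a carbonyl group in it. C2 is the carbonyl carbon, O8 is its oxygen, and the other two neighbours of C2 are ring methylene groups.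

The step drawn here, read from left to right, is a 1,3-dipolar cycloaddition of an azomethine imine to a carbonyl group.

Compare the two sides of the drawing. In the product, C1 is joined to O8 and N7 to C2, so C1-O8 and N7-C2 are the new bonds. C1-N3 drops to a single bond, and O8-C2 drops to a single bond as well. The atoms N7, N3, C1, O8 and C2 now make up a new ring. C2 stays in its old ring and joins the new one. Both formal charges are gone from the product as drawn. The ring carbonyl beside N7 and the two methyl groups stay as they are.

Distances and energies lie beyond the drawing, so the calculation has to supply them. Unless something else is named, an energy here is an electronic energy at B3LYP-D3(BJ)/def2-SVP in the gas phase and a barrier is counted from the complex of the two partners. The charges are IAO charges and the bond orders are of Wiberg's kind, in the IAO basis.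

How far apart do C1 and O8 stand, and N7 and C2? 25% of the way along the stretch of the path in which the bonds change, the electronic energy at B3LYP-D3(BJ)/def2-SVP in the gas phase lies 8.5 kcal/mol above the complex of the two partners; C1-O8 measures 2.30 Å (bond order 0.10), N7-C2 measures 2.31 Å (0.15).

Where on the path does the transition state lie? The transition state lies at 58% of the stretch of the path in which the bonds change.

How far have C1-O8 and N7-C2 come there, judged by their bond orders? Early or late is judged here by the bond orders: on average the two forming bonds have come 45% of their way at the transition state (early under 40%, late over 60%), which makes it central; the place on the way, in per cent of the stretch, is a second measure.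

How high is that transition state? The calculation gives a barrier that comes to 17.0 kcal/mol above the complex of the two partners, in electronic energy at B3LYP-D3(BJ)/def2-SVP in the gas phase. Beside it stands a barrier that comes to 16.7 kcal/mol above the complex of the two partners, in electronic energy at ωB97M-V/def2-TZVP//B3LYP-D3(BJ)/def2-SVP in the gas phase. The path has a single stage.

What do C1-O8 and N7-C2 measure on the far side of the transition state? 75% of the way along the stretch of the path in which the bonds change, the electronic energy at B3LYP-D3(BJ)/def2-SVP in the gas phase lies 11.3 kcal/mol above the complex of the two partners; C1-O8 measures 1.71 Å (bond order 0.66), N7-C2 measures 1.78 Å (0.67). From the point at 75% of that stretch the energy has 19.8 kcal/mol yet to fall to the minimum at the product end of the path. The step has a reaction energy of -8.5 kcal/mol between the minima at the two ends of the path, in electronic energy at B3LYP-D3(BJ)/def2-SVP in the gas phase.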